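What sits on the atoms that must react? In `[CH2:9]=[N+:8]([O-:6])CC` the carbon C9 is an unsubstituted methylene end joined to N8, and N8 carries the ethyl group and O6. In `[CH:2]#[C:7]CC(C)C` the terminal C2 holds one hydrogen, and C7 bears the isobutyl group. The step as drawn is `CC[N+:8](=[CH2:9])[O-:6].CC(C)C[C:7]#[CH:2]>>CC[N:8]1[CH2:9][CH:2]=[C:7](CC(C)C)[O:6]1`. As drawn, from left to right, this step is a 1,3-dipolar cycloaddition of a nitrone to an alkyne. The new bonds C9-C2 and O6-C7 close a ring of five atoms, C9-N8 drops to a single bond, and C2-C7 drops from a triple to a double bond.

How high should the climb be? The forecaster reasoned that an unactivated alkyne would make the step slow. It judged that the open methylene end would keep the barrier from climbing further. And how much energy should the step release? The forecaster argued that two pi bonds would give way to two sigma bonds. It expected relief of the nitrone's charge separation to help. It reasoned that an alkyne would release more than an alkene would.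

An energy means nothing until its terms are fixed. The setting, unless another is named: electronic energy, ωB97M-V/def2-TZVP//B3LYP-D3(BJ)/def2-SVP, the gas phase, with a barrier measured from the separated molecules. For the saddle point the calculation finds a barrier of 13.1 kcal/mol in electronic energy above the separated molecules at ωB97M-V/def2-TZVP//B3LYP-D3(BJ)/def2-SVP in the gas phase. The blind forecast of 17.0 kcal/mol for the barrier in electronic energy above the separated molecules at ωB97M-V/def2-TZVP//B3LYP-D3(BJ)/def2-SVP in the gas phase proved 3.9 kcal/mol too high.

Is a bare electronic energy all that has to be known? Zero-point energy is the vibrational energy that a molecule keeps even at absolute zero. With that term the saddle point shows a barrier of 14.1 kcal/mol in electronic energy with zero-point energy above the separated molecules at ωB97M-V/def2-TZVP//B3LYP-D3(BJ)/def2-SVP in the gas phase. At B3LYP-D3(BJ)/def2-SVP in the gas phase, electronic energy with zero-point energy in place of electronic energy moves the barrier, counted from the separated molecules, by 1.0 kcal/mol: the two values count as about the same. Enthalpy is the next kind to ask about, with a barrier of 13.7 kcal/mol in enthalpy above the separated molecules at ωB97M-V/def2-TZVP//B3LYP-D3(BJ)/def2-SVP in the gas phase. At B3LYP-D3(BJ)/def2-SVP in the gas phase, enthalpy in place of electronic energy moves the barrier, counted from the separated molecules, by 0.6 kcal/mol: the two values count as about the same. Free energy comes next and gives a barrier of 26.3 kcal/mol in free energy (harmonic, 1 atm) above the separated molecules at ωB97M-V/def2-TZVP//B3LYP-D3(BJ)/def2-SVP in the gas phase. At B3LYP-D3(BJ)/def2-SVP in the gas phase, free energy (harmonic, 1 atm) in place of electronic energy raises the barrier, counted from the separated molecules, by 13.2 kcal/mol. What of the low modes? Their treatment after Grimme gives a barrier of 27.2 kcal/mol in free energy (low modes after Grimme, 1 atm) above the separated molecules at ωB97M-V/def2-TZVP//B3LYP-D3(BJ)/def2-SVP in the gas phase. At B3LYP-D3(BJ)/def2-SVP in the gas phase, free energy (low modes after Grimme, 1 atm) in place of electronic energy raises the barrier, counted from the separated molecules, by 14.1 kcal/mol. And the standard state? The other choice gives a barrier of 24.4 kcal/mol in free energy (harmonic, 1 M) above the separated molecules at ωB97M-V/def2-TZVP//B3LYP-D3(BJ)/def2-SVP in the gas phase and, with the low modes after Grimme, a barrier of 25.3 kcal/mol in free energy (low modes after Grimme, 1 M) above the separated molecules at ωB97M-V/def2-TZVP//B3LYP-D3(BJ)/def2-SVP in the gas phase.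

What do other levels say on the same geometries? With the saddle point and the minima on both sides kept as optimised at B3LYP-D3(BJ)/def2-SVP, the barrier in electronic energy above the separated molecules in the gas phase comes to 8.1 kcal/mol at B3LYP-D3(BJ)/def2-SVP, 7.1 kcal/mol at B3LYP-D3(BJ)/6-31G(d), 6.8 kcal/mol at PBE0-D3(BJ)/def2-SVP, 10.6 kcal/mol at PBE0-D3(BJ)/def2-TZVP and 13.1 kcal/mol at ωB97M-V/def2-TZVP. Pair by pair, set against B3LYP-D3(BJ)/def2-SVP, PBE0-D3(BJ)/def2-SVP//B3LYP-D3(BJ)/def2-SVP lowers the barrier, counted from the separated molecules, by 1.3 kcal/mol; both barriers are in electronic energy in the gas phase. In the same comparison, set against B3LYP-D3(BJ)/def2-SVP, PBE0-D3(BJ)/def2-TZVP//B3LYP-D3(BJ)/def2-SVP raises the barrier, counted from the separated molecules, by 2.5 kcal/mol; both barriers are in electronic energy in the gas phase.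

Where does the step lead? The path closes with a reaction energy of -44.2 kcal/mol in electronic energy between the minima at the two ends of the path at ωB97M-V/def2-TZVP//B3LYP-D3(BJ)/def2-SVP in the gas phase. The geometry's own level gives a reaction energy of -41.4 kcal/mol in electronic energy between the minima at the two ends of the path at B3LYP-D3(BJ)/def2-SVP in the gas phase. The two sides stand apart at a reaction energy of -50.9 kcal/mol in electronic energy between the separate, relaxed molecules of the two sides at ωB97M-V/def2-TZVP//B3LYP-D3(BJ)/def2-SVP in the gas phase. The blind forecast of -41.0 kcal/mol for the reaction energy in electronic energy between the separate, relaxed molecules of the two sides at ωB97M-V/def2-TZVP//B3LYP-D3(BJ)/def2-SVP in the gas phase proved 9.9 kcal/mol too high.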